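`C[C:8](=[CH:2][CH-:5][N+:7](c1ccc([N+](=O)[O-])cc1)=[CH2:1])[CH3:9]>>C[C:8](/[CH:2]=[CH:5]\[N:7](c1ccc([N+](=O)[O-])cc1)[CH3:1])=[CH2:9]`

`CC(=O)OC[N+:7](=[CH2:1])[CH-:5][CH:2]=[C:8](C)[CH3:9]>>CC(=O)OC[N:7]([CH3:1])/[CH:5]=[CH:2]\[C:8](C)=[CH2:9]`

The pair shown is made of two reactions of a single class: each time, from left to right as drawn, a [1,6] shift of hydrogen from a methyl group, cis to the dipole on the far carbon of the vinyl group, to the methylene end of a vinyl azomethine ylide, giving an N-methyl-1-aminodiene.

Shared by the 4-nitrophenyl member and the acetoxymethyl member: one labelled core, C1, N7, C5, C2, C8, C9 and H9, and one set of bond changes in it. Left-hand side in each: the ylide. N7 bears a formal plus charge and a double bond to the methylene carbon C1, C5 on N7 bears a formal minus charge, a single bond joins C5 to C2, a double bond joins C2 to C8, and C8 carries two methyl groups. One of those methyls is C9, and H9 is one of its hydrogens. Right-hand side in each: the diene with a methyl group on nitrogen, and neither N7 nor C5 has a formal charge. New on the right: the H9-C1 bond forms, making C1 a methyl carbon. Gone from the left: the H9-C9 bond breaks, leaving C9 as a methylene end. Between those two ends of the core, N7-C1 drops to a single bond, C2-C5 rises to a double bond, C8-C2 drops to a single bond, and C9-C8 rises to a double bond.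

The one group changed is the group on N7: the 4-nitrophenyl member has its ring there, bonded through a ring carbon, and the acetoxymethyl member has its group there, bonded through the methylene carbon. On each side that group sits directly on N7, one of the atoms whose bonds change.

A difference of 1.0 kcal/mol or less is too close to call; above that, the lower reaction energy is the more negative or less positive one; the four numbers rest on the structures optimised in the gas phase; neither the kind of energy nor the level changes: each number is an electronic reaction energy at B3LYP-D3(BJ)/def2-SVP; one definition serves both members: right-hand side less left-hand side, taken between the reactant and the product, each at its lowest located minimum.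

In the gas phase the 4-nitrophenyl member shows a reaction energy of -28.4 kcal/mol, the acetoxymethyl member one of -26.1 kcal/mol; the 4-nitrophenyl member's reaction energy is the lower of the two, by 2.3 kcal/mol.

The 4-nitrophenyl member's reaction energy in a conductor-like polarizable continuum model of toluene amounts to -29.0 kcal/mol, the acetoxymethyl member's to -25.9 kcal/mol; the two differ by 3.1 kcal/mol, with the 4-nitrophenyl member the lower.

The difference, the acetoxymethyl member's reaction energy less the 4-nitrophenyl member's, is what a formal exchange would cost or give: the acetoxymethyl member's reaction forwards together with the 4-nitrophenyl member's backwards.

The step from the gas phase to the conductor-like model of toluene changes the reaction energy of the 4-nitrophenyl member by -0.6 kcal/mol and that of the acetoxymethyl member by +0.2 kcal/mol; with its sign, the difference is +2.3 kcal/mol before and +3.1 kcal/mol after the change, 0.8 kcal/mol apart.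

For 58 counted pairs from 63 reactions of the class, a pair's difference changes by a median of 0.7 kcal/mol, against 0.4 kcal/mol for a reaction energy alone, both as sizes; in eight pairs out of ten the change is 1.0 kcal/mol or less; a lower member is named in the gas phase in 51 pairs; in the conductor-like model of toluene that member stays lower in 51, gives way in none, and the call is too close in none; this pair is one of the pairs counted for the class.

Looking ahead to the next pair of this class, estimate the difference in the conductor-like model of toluene by the one in the gas phase; eight times out of ten the two lie within 1.0 kcal/mol; the lower member stays the lower in 51 of 51 pairs that can be ranked; in this class one reaction energy alone shifts no more than a difference changes: 0.4 kcal/mol against 0.7 kcal/mol in the median; the 1.0 kcal/mol reflects how the differences scatter, not how accurate the continuum model is.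

This pair's own difference changes by 0.8 kcal/mol between the two settings, within the rule's 1.0 kcal/mol; the ranking is the same both times: the 4-nitrophenyl member lies lower in the gas phase and in the conductor-like model of toluene.

How often such an estimate holds was counted on some computed cases of the class; for further cases it may hold less often.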